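Here is the molecule for today: `c1cc2c(c(O)ccc2cc1Br)[C@@H:5](c1cccc2ccccc21)[N:1]1[CH2:4][CH2:7][CH:8]([CH2:6][CH2:2]1)[CH3:3]`. Start at the hydroxyl on the first naphthalene, whose far ring carries a bromine. The ring carbon next to the hydroxyl holds C5, and C5 also carries a hydrogen and a second naphthalene. From C5, step along the C5-N1 bond and you reach the saturated ring. Go round it from N1 through C2, C6, C8, C7 and C4, then back to N1. C8 sits opposite N1 and carries the methyl C3. No bond forms or breaks: this is a piperidine ring leaving its chair. Everything on my list of moving atoms, C6-C2-N1-C4-C7-C8, belongs to that ring, and both naphthalenes just hang off N1 through C5. The geometries and energies stem from a neural network potential named OrbMol v2. The forecast came first, though, made from the drawing and the motion alone.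

The forecaster began with the ordinary chair to twist-boat change of a saturated ring, crossing a half-chair-like crest. Nitrogen carried a lone pair rather than a hydrogen and had shorter bonds to carbon, which seemed to ease the torsional cost and pull both values down a little. The methyl C3 on C8 lay far from the crowded end and looked able to stay pseudo-equatorial, adding only a mild contact. The main worry was C5 on N1, a bulky benzylic carbon whose hydroxyl-bearing naphthalene donated a hydrogen bond to the axial lone pair on N1. Twisting the ring looked likely to weaken that bond, yet the forecaster reasoned that N1 could pyramidalize a little and C5 could rotate to follow, saving most of it. Flattening at N1 also seemed to ease crowding between the aryl groups and C2 and C4. These effects appeared to cancel, which left the forecast near the plain ring, with the barrier a little under that of the carbocycle.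

Now the calculation, geometry first and then energy. The potential approximates ωB97M-V/def2-TZVPD. In the chair, C5 on N1 is equatorial and C3 on C8 is equatorial. The ring sets out as a chair and finishes as a twist-boat. The total pucker of the ring goes from 0.58 Å in the chair to 0.61 Å at the top and to 0.76 Å in the twist-boat. The sum of the three bond angles at N1 moves from about 340° through 334° at the top to about 340°. Energies are gas-phase electronic energy, measured from the starting minimum. The path crosses a saddle point 12.0 kcal/mol above the start. The barrier rests on one initial conformer. Counted from the start, the final form is 7.6 kcal/mol higher. That leaves 4.4 kcal/mol for the reverse step. The opposite chair lies beyond this step and was not computed. Time to score the forecast. The forecast of 10.0 kcal/mol for the barrier lay 2.0 kcal/mol too low. The guess for end minus start, 5.3 kcal/mol, proved 2.3 kcal/mol too low.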